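`Fc1cc(F)cc(C[S@@H+:4][SiH2-:2])c1`

How high is the barrier of this step, and how much does that number differ from one level of theory to the next?

Good question, and we can take it slowly. Start with the groups around the reacting atoms, before any energy. Sulfur, S4, carries a formal positive charge and three partners: a hydrogen, H4, the silicon atom Si2, and a methylene group that leads to a benzene ring with two fluorine atoms, each meta to that methylene. Silicon, Si2, carries a formal negative charge and two hydrogens of its own, besides its link to S4. The whole step as drawn is `Fc1cc(F)cc(C[S@@H+:4][SiH2-:2])c1>>Fc1cc(F)cc(C[S:4][SiH3:2])c1`. Now compare the two sides. On the right, the former H4 stands on Si2, which then holds three hydrogens, and S4 holds the methylene group and Si2. Both formal charges are gone. The bond S4-H4 breaks and the bond Si2-H4 forms in the same step. The step drawn here, read from left to right, is a shift of a hydrogen from sulfur to silicon in the Lewis adduct of a silylene with a single thiol molecule, the second half of the insertion into the S-H bond, computed in the gas phase.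

Now to your question. The saddle point and the minima on both sides were optimised at B3LYP-D3(BJ)/def2-SVP, and that is where we begin. Every other level here is a single point: the structures stay in place and only the energy is worked out anew. Three things are open at each level. How high does the saddle point stand above the reactant? Where does the product lie relative to the reactant? And how far is the barrier from its value at the geometry's own level?

Here the level is B3LYP-D3(BJ)/def2-SVP in the gas phase, energies are told in electronic energy and a barrier is measured from the reactant at its lowest located minimum, save where something else is named. The calculation finds a barrier of 15.5 kcal/mol at B3LYP-D3(BJ)/def2-SVP in the gas phase, in electronic energy, above the reactant at its lowest located minimum. Between the two ends of the step stands a -44.3 kcal/mol reaction energy at B3LYP-D3(BJ)/def2-SVP in the gas phase, in electronic energy, between the reactant and the product, each at its lowest located minimum.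

Now the single points. Start with B3LYP/6-31G(d), which uses another basis set. For the climb it yields a barrier of 17.4 kcal/mol at B3LYP/6-31G(d)//B3LYP-D3(BJ)/def2-SVP in the gas phase, in electronic energy, above the reactant at its lowest located minimum. The two ends of the step are separated by a -45.9 kcal/mol reaction energy at B3LYP/6-31G(d)//B3LYP-D3(BJ)/def2-SVP in the gas phase, in electronic energy, between the reactant and the product, each at its lowest located minimum. Against the starting level, going from B3LYP-D3(BJ)/def2-SVP to B3LYP/6-31G(d)//B3LYP-D3(BJ)/def2-SVP, in electronic energy in the gas phase, raises the barrier, counted from the reactant at its lowest located minimum, by 1.9 kcal/mol.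

The next level keeps that basis set and changes the name in front of it. Here the climb comes out as a barrier of 18.6 kcal/mol at M06-2X/6-31G(d)//B3LYP-D3(BJ)/def2-SVP in the gas phase, in electronic energy, above the reactant at its lowest located minimum. The two ends of the step are then separated by a -48.1 kcal/mol reaction energy at M06-2X/6-31G(d)//B3LYP-D3(BJ)/def2-SVP in the gas phase, in electronic energy, between the reactant and the product, each at its lowest located minimum. Set beside the starting level, going from B3LYP-D3(BJ)/def2-SVP to M06-2X/6-31G(d)//B3LYP-D3(BJ)/def2-SVP, in electronic energy in the gas phase, raises the barrier, counted from the reactant at its lowest located minimum, by 3.1 kcal/mol.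

The remaining level returns to the basis set of the geometry's own level. It yields a barrier of 15.2 kcal/mol at PBE0-D3(BJ)/def2-SVP//B3LYP-D3(BJ)/def2-SVP in the gas phase, in electronic energy, above the reactant at its lowest located minimum. For the whole step it has a -45.4 kcal/mol reaction energy at PBE0-D3(BJ)/def2-SVP//B3LYP-D3(BJ)/def2-SVP in the gas phase, in electronic energy, between the reactant and the product, each at its lowest located minimum. Finally, going from B3LYP-D3(BJ)/def2-SVP to PBE0-D3(BJ)/def2-SVP//B3LYP-D3(BJ)/def2-SVP, in electronic energy in the gas phase, moves the barrier, counted from the reactant at its lowest located minimum, by 0.3 kcal/mol: the two values count as about the same.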